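Question: for the addition `FC(F)(F)[C:4]#[N+:9][O-:8].CC(=O)/[CH:5]=[CH:6]/Cl>>CC(=O)[C@H:5]1[O:8][N:9]=[C:4](C(F)(F)F)[C@@H:6]1Cl`, how high is the barrier, what are the lengths of the two new bonds at the saddle point, and where on the way from reactants to product does that saddle point lie?

The forecaster thought at once of a ring closure in which both new bonds are made at a single saddle point. Before its reasoning is retold, the names: partner A is `[O-:8][N+:9]#[C:4]C(F)(F)F`, which bears C4, O8 and N9, and partner B is `CC(=O)/[CH:5]=[CH:6]/Cl`, which bears C5 and C6. As drawn, C4 carries the trifluoromethyl group, C5 carries the acetyl group and C6 carries the chlorine. C4-C6 forms and O8-C5 forms, so the product holds a ring of five atoms made up of C4, C6, C5, O8 and N9.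

The forecaster reasoned that the trifluoromethyl group should leave C4 hungry for electrons. It thought that O8 would stay the end of partner A that gives electrons. The forecaster argued that the acetyl group would draw electron density away from C6, and that C5 would be left the richer of the two alkene carbons. The forecaster judged that the pairing of atoms given here should bring only a small electronic push. It reasoned further that the carbon-carbon bond should be the more developed of the two new bonds, and that the chlorine-bearing C6 meeting C4 would add to this. The carbon-carbon contact was therefore expected to be the shorter one and the oxygen-carbon contact the longer one. On the energy, the forecaster reasoned that two partners both short of electrons should interact weakly through their frontier orbitals. It expected a climb somewhat above that of an addition to an unsubstituted alkene. On the position, the forecaster argued that both new contacts would still be long and the pi systems only partly disturbed, and it concluded that the saddle point should lie midway between the two ends.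

Now the calculation, beginning with geometry. The reacting atoms form a ring of five atoms at the saddle point, which is marked by a single imaginary frequency of 427i cm-1. The optimised structure has a C4-C6 distance of 2.12 Å at the transition state. On this carbon-carbon contact, the forecast of 2.15 Å for C4-C6 was 0.03 Å too long, which counts as a hit. The other new contact appears with an O8-C5 distance of 2.42 Å. The forecast of 2.40 Å for O8-C5 was 0.02 Å too short, which counts as a hit. For scale, the finished ring shows a C4-C6 distance of 1.50 Å at the product end of the path and an O8-C5 distance of 1.44 Å.

The energy comes next, and its convention is stated once: unless something else is named, an energy here is an electronic energy at PBE0-D3(BJ)/def2-TZVP on geometries from B3LYP-D3(BJ)/def2-SVP in the gas phase, and a barrier is counted from the complex of the two partners. Several functionals were tried on one and the same set of geometries: with the saddle point and the minima on both sides kept as optimised at B3LYP-D3(BJ)/def2-SVP, the barrier in electronic energy above the complex of the two partners in the gas phase comes to 14.1 kcal/mol at B3LYP-D3(BJ)/def2-SVP, 19.1 kcal/mol at M06-2X/def2-TZVP, 16.7 kcal/mol at ωB97M-V/def2-TZVP, 17.0 kcal/mol at ωB97X-D/6-311+G(d,p) and 14.0 kcal/mol at PBE0-D3(BJ)/def2-TZVP. As to the height of the climb, the blind forecast of 14.0 kcal/mol for the barrier in electronic energy above the complex of the two partners at PBE0-D3(BJ)/def2-TZVP//B3LYP-D3(BJ)/def2-SVP in the gas phase was exactly right, which counts as a hit. The ring closure ends with a -43.1 kcal/mol reaction energy in electronic energy between the minima at the two ends of the path at PBE0-D3(BJ)/def2-TZVP//B3LYP-D3(BJ)/def2-SVP in the gas phase.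

What remains is how far the bonding has moved when the top is reached. A word on definitions: the charges are IAO charges and the bond orders are of Wiberg's kind, in the IAO basis, at B3LYP-D3(BJ)/def2-SVP. In these terms C4-C6 stands at 33% of its change in bond order at the transition state, and O8-C5 stands at 20% of its change in bond order. The calculation also finds that on average the two forming bonds stand at 27% of their change in bond order. Regarding the place of the saddle point on the path, the blind forecast that the transition state would be central does not hold: this is an early transition state.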